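How high is the barrier for this step? Start with the drawing: `[Pd+:4]<-1(<-[P:6](CC[P:3]1(C)C)(C)C)[CH2:2][CH2:1]c1nc2c(cc(Cl)c(c2)Cl)n1[C@H]1[C@@H]([C@@H]([C@H](O1)C)O)O>>[PdH+:4]<-1<-2(<-[P:3](C)(CC[P:6]1(C)C)C)<-[CH2:2]=[CH:1]2c1nc2c(n1[C@@H]1O[C@H](C)[C@@H](O)[C@H]1O)cc(c(c2)Cl)Cl`

What happens here is a beta-hydride elimination at cationic palladium. Pd4 is bonded to C2, and C2 to C1, which carries H1 and a fused ring system: a five-membered ring with two nitrogens, fused to a six-membered ring with two chlorines, and a sugar ring on one of those nitrogens. In the starting complex Pd4 carries bis(dimethylphosphino)ethane. The drawing omits it, but at the start H1 and C1 are already held by Pd4, an agostic contact. The origin of both energies and geometries is a neural network potential, OrbMol v2. As drawn, Pd4-H1 forms, and C1-H1 breaks; C1 joins Pd4 as part of the bound alkene. At the start C2 stands across Pd4 from P3, at the end the former H1 from P6, and no rearranged form was calculated. The complex is a singly charged cation, taken without a counterion.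

A forecaster was given the drawing, the type of step and a note on the start, and no number. It reasoned that start and end lay close together, for the tight side-on hold of the C1-H1 bond at an electron-hungry cationic metal had already paid for much of the weakening, leaving H1 to slide onto Pd4 while C1 moved in. It judged the compact chelating diphosphine rich enough to let Pd4 accept a hydride without much strain, yet it saw the new hydride opposite P6, with both strong donors competing across the metal, and it recalled that palladium tends to prefer the agostic alkyl over a true hydride. It thought the fused ring on C1 helped somewhat by conjugating with the forming alkene, though the chlorines made that alkene a weaker donor and a better acceptor. It set sterics aside, the bulk lying away from the small methyl groups on phosphorus, and took the sugar for a spectator. It therefore settled on a small barrier and a slightly uphill step, with a late, product-like saddle. It pictured Pd4-H1 as an almost finished hydride bond, a little longer than its final value, and C1-H1 stretched well past the agostic length and largely broken.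

OrbMol v2 aims to copy ωB97M-V/def2-TZVPD, and a small network taught at that level on like steps corrected its electronic energies. Take the energies first. Barriers count from the starting minimum, in gas-phase electronic energy. The calculation locates a saddle point 4.7 kcal/mol above the start. One starting conformer stands behind the barrier. For the barrier the forecast was 5.0 kcal/mol, 0.3 kcal/mol too high. Counted from the start, the final form is 1.4 kcal/mol lower. On the end minus the start the forecaster named 3.0 kcal/mol, which is 4.4 kcal/mol too high. Electronic energies include no zero-point energy, and a hydrogen moves in this step.

Now turn to the geometry. C1-H1 passes from 1.17 Å in the reactant form to 1.66 Å at the transition state. The guess of 1.55 Å for C1-H1 at the transition state proved 0.11 Å too short. At the saddle point Pd4-H1 is 1.60 Å, in the product form 1.57 Å. On Pd4-H1 at the transition state the forecaster said 1.62 Å, which is 0.02 Å too long. In the reactant form Pd4-C1 is 2.32 Å, at the transition state 2.24 Å. Pd4-C2 is 2.03 Å in the reactant form, 2.15 Å at the saddle point and 2.32 Å in the product form. In the reactant form C2-C1 is 1.50 Å, at the saddle point 1.41 Å, in the product form 1.36 Å. In the reactant form Pd4-P6 is 2.23 Å, at the transition state 2.31 Å, in the product form 2.36 Å. In the reactant form Pd4-P3 is 2.35 Å, at the saddle point 2.28 Å, in the product form 2.23 Å. The earlier and later steps of the cycle were not computed.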